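The ring in which the bonds change has five atoms, labelled here: `C1CC1[N+:5](=[CH2:4])[O-:7].COC(=O)C[C:1]#[CH:2]>>COC(=O)C[C:1]1=[CH:2][CH2:4][N:5](C2CC2)[O:7]1`.

As drawn, from left to right, this step is a 1,3-dipolar cycloaddition of a nitrone to an alkyne.

The nitrone `[CH2:4]=[N+:5]([O-:7])C1CC1` carries a cyclopropyl group on N5. N5 has the formal positive charge and a double bond to C4, a methylene end; O7 has the formal negative charge. The alkyne `[CH:2]#[C:1]CC(=O)OC` is a methyl ester with one methylene group between the carbonyl carbon and C1. C1 is the inner carbon of the triple bond, and C2, at the end of the chain, bears one hydrogen. The product `COC(=O)C[C:1]1=[CH:2][CH2:4][N:5](C2CC2)[O:7]1` is a single neutral molecule with a five-membered ring that holds nitrogen and oxygen side by side. Two bonds form: C4-C2 joins the methylene end of the nitrone to the hydrogen-bearing end of the alkyne, and O7-C1 joins the oxygen of the nitrone to the alkyne carbon with the ester side chain. C4-N5 drops to a single bond, and C4 is now a ring methylene. C2-C1 drops to a double bond, the one double bond in the ring. On the product side, N5 and O7 have no formal charge.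

The geometries, the harmonic frequencies and the energies all come from one level, B3LYP-D3(BJ)/def2-SVP in the gas phase; each reaction energy is the difference between the separate, relaxed molecules of the two sides: what the product side has, less what the reactant side has; in this class two molecules become one. This step's reaction energy: -53.1 kcal/mol in electronic energy, -49.0 kcal/mol with zero-point energy; the correction is +4.1 kcal/mol. Zero-point energy is what vibrations hold even at absolute zero; one molecule made from two has more vibrations than the two had together. For the 22,029 computed steps of whatever class in which two molecules become one, the largest with 28 non-hydrogen atoms, the middle one of the corrections is +4.5 kcal/mol; four in five stay between +3.4 kcal/mol and +5.6 kcal/mol; for a similar step of a class not counted here: add 4.5 kcal/mol to its electronic reaction energy; margin 1.1 kcal/mol. That margin comes from the classes counted, most of them cycloadditions, and holds less often outside them. Within the class, over 424 counted steps, the correction has its median at +3.9 kcal/mol; +3.3 kcal/mol to +4.3 kcal/mol holds four of five; the step told here stands inside that range. Knowing the class sharpens the estimate: add 3.9 kcal/mol to the electronic reaction energy of a further step to reach the one with zero-point energy, margin 0.6 kcal/mol, that range's farthest reach from its median; neither margin says how accurate a reaction energy is at this level: each measures the spread of the correction. On this step, by the count of molecules alone, -53.1 kcal/mol plus 4.5 kcal/mol gives -48.6 kcal/mol, 0.4 kcal/mol from the computed -49.0 kcal/mol: inside the count's margin of 1.1 kcal/mol. The class's rule, worked likewise: -53.1 kcal/mol plus 3.9 kcal/mol gives -49.2 kcal/mol, 0.2 kcal/mol from the computed -49.0 kcal/mol, inside the class's margin of 0.6 kcal/mol; on this step the class's rule is the closer of the two.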